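Two furans are set side by side here, `Cl[c:8]1[cH:9][cH:7][cH:5]o1` and `CO[c:8]1[cH:9][cH:7][cH:5]o1`, and each meets the same ketone, `C=CC(=O)[CH:6]=[CH2:1]`. The chloro member and the methoxy member differ only in the group on C8. That group stands directly on a reacting atom: C8 is a carbon of the five-membered ring, bonded to the ring oxygen, and it forms the new bond C8-C1 to the methylene end of one vinyl arm. On the other side of the ring oxygen, C5 carries a hydrogen and forms the new bond C5-C6 to the vinyl carbon attached to the carbonyl carbon. C8-C9 and C7-C5 each drop to a single bond, as does C1-C6, and C9-C7 rises to a double bond.

The forecaster reasoned that the methoxy oxygen would pass lone-pair density into the ring and build it up on C5, the carbon meant to attack C6. It reasoned that the chloro group would donate weakly and withdraw density inductively, which would leave C5 a poorer nucleophile. The forecaster expected the methoxy member to have the lower barrier and guessed a definite gap between the two.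

Barriers are counted from the separated molecules; unless something else is named they are given in electronic energy, in the gas phase, at ωB97M-V/def2-TZVP//B3LYP-D3(BJ)/def2-SVP. The members are compared by their exo transition states, and the endo ones are left out. On the direction of the effect, the blind forecast that the methoxy member would have the lower barrier holds: the barrier in electronic energy above the separated molecules at ωB97M-V/def2-TZVP//B3LYP-D3(BJ)/def2-SVP in the gas phase for the methoxy member, 15.6 kcal/mol, is lower than that for the chloro member, 17.3 kcal/mol. As to its size, the blind forecast of 4.0 kcal/mol for the gap by which the methoxy member would lie below the other, both barriers taken in electronic energy above the separated molecules at ωB97M-V/def2-TZVP//B3LYP-D3(BJ)/def2-SVP in the gas phase, came out 2.3 kcal/mol too large. In the calculation, the barrier in electronic energy above the separated molecules at ωB97M-V/def2-TZVP//B3LYP-D3(BJ)/def2-SVP in the gas phase of the chloro member lies 1.7 kcal/mol above that of the methoxy member.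

The transition states come next. The group sits on C8. The next bond to ask about is C8-C1, which carries that group at one end. Bond orders are Wiberg bond orders in the IAO basis, at B3LYP-D3(BJ)/def2-SVP. The two members are about the same in the C8-C1 distance, the share of its change in bond order that C8-C1 has made and the share of its change in bond order that C5-C6 has made, all at the transition state. The optimised structures have lengths of 1.96 Å for C8-C1 and 2.38 Å for C5-C6 at the transition state of the chloro member, beside lengths of 1.96 Å for C8-C1 and 2.31 Å for C5-C6 at the transition state of the methoxy member. The question then passes to C5-C6, the bond at the unsubstituted end of the furan. C5-C6 at the transition state of the methoxy member, 2.31 Å, is shorter than that bond at the transition state of the chloro member, 2.38 Å. Inside each transition state the two forming bonds can be compared: C8-C1 is further along than C5-C6 at the transition state of the chloro member, and at the transition state of the methoxy member, C5-C6 is less advanced than C8-C1. As for the place on the path, the transition state is central in both members.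

Where the step ends, the reaction energy in electronic energy between the separate, relaxed molecules of the two sides at ωB97M-V/def2-TZVP//B3LYP-D3(BJ)/def2-SVP in the gas phase for the methoxy member, -18.0 kcal/mol, and that for the chloro member, -17.6 kcal/mol, are about the same. For a second view of the barriers, the barrier in electronic energy above the separated molecules at B3LYP-D3(BJ)/def2-SVP in the gas phase for the methoxy member, 11.5 kcal/mol, is lower than that for the chloro member, 13.5 kcal/mol.

Does the barrier go along with the C5-C6 distance at the transition state in this pair?

In this pair the lower barrier in electronic energy above the separated molecules at ωB97M-V/def2-TZVP//B3LYP-D3(BJ)/def2-SVP in the gas phase goes with the shorter C5-C6 distance at the transition state.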